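`FC(F)[C:8]1=[C:7](c2ccccc2)[C@@H:2]2CC[C@H:3]1[C:4]2=[O:6]`

The carbonyl carbon C4, double-bonded to O6, is a one-atom bridge between the two bridgehead carbons C2 and C3. C2 is joined to C7, which carries the phenyl group. C3 is joined to C8, which carries the difluoromethyl group. C7 and C8 share the drawn double bond, and a chain of two methylene groups links C2 and C3 on the other side.

The step as drawn is `FC(F)[C:8]1=[C:7](c2ccccc2)[C@@H:2]2CC[C@H:3]1[C:4]2=[O:6]>>[O+:6]#[C-:4].FC(F)[C:8]1=[CH:3]CC[CH:2]=[C:7]1c1ccccc1`.

As drawn, from left to right, this step is a cheletropic loss of carbon monoxide from a cyclic ketone to a diene.

Which bonds have to change? Reading from left to right, C2-C4 and C3-C4 break, and C4 departs with O6 as carbon monoxide. C2-C7 and C8-C3 each rise to a double bond, C4-O6 rises to a triple bond, and C7-C8 drops to a single bond. What remains is a six-membered ring with two double bonds.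

What should the substituents and the departing molecule do to the energy? The forecaster reasoned that the phenyl group on C7 would extend conjugation and lower the barrier somewhat. The forecaster judged that the difluoromethyl group on C8 would have a minor influence on the barrier. The forecaster reasoned that the very stable carbon monoxide and the conjugated diene would make the step clearly exothermic. It guessed one figure for the barrier and a negative figure for the reaction energy.

How high is the barrier? Barriers are counted from the reactant at its lowest located minimum; unless something else is named they are given in electronic energy, in the gas phase, at ωB97M-V/def2-TZVP//B3LYP-D3(BJ)/def2-SVP. The calculation gives a barrier of 38.7 kcal/mol in electronic energy above the reactant at its lowest located minimum at ωB97M-V/def2-TZVP//B3LYP-D3(BJ)/def2-SVP in the gas phase. The blind forecast of 29.0 kcal/mol for the barrier in electronic energy above the reactant at its lowest located minimum at ωB97M-V/def2-TZVP//B3LYP-D3(BJ)/def2-SVP in the gas phase was 9.7 kcal/mol too low.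

What do the vibrations add? The step shows a barrier of 36.1 kcal/mol in electronic energy with zero-point energy above the reactant at its lowest located minimum at ωB97M-V/def2-TZVP//B3LYP-D3(BJ)/def2-SVP in the gas phase. Next comes a barrier of 36.6 kcal/mol in enthalpy above the reactant at its lowest located minimum at ωB97M-V/def2-TZVP//B3LYP-D3(BJ)/def2-SVP in the gas phase. The harmonic treatment then yields a barrier of 35.6 kcal/mol in free energy (harmonic, 1 atm) above the reactant at its lowest located minimum at ωB97M-V/def2-TZVP//B3LYP-D3(BJ)/def2-SVP in the gas phase, and at the other standard state it yields a barrier of 35.6 kcal/mol in free energy (harmonic, 1 M) above the reactant at its lowest located minimum at ωB97M-V/def2-TZVP//B3LYP-D3(BJ)/def2-SVP in the gas phase.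

The treatment of low modes after Grimme gives each vibration an entropy between that of a harmonic oscillator and that of a free rotor, the softer the vibration the closer to the rotor, while zero-point energy and enthalpy stay harmonic. With it the step has a barrier of 35.8 kcal/mol in free energy (low modes after Grimme, 1 atm) above the reactant at its lowest located minimum at ωB97M-V/def2-TZVP//B3LYP-D3(BJ)/def2-SVP in the gas phase. The standard state changes next, and the step has a barrier of 35.8 kcal/mol in free energy (low modes after Grimme, 1 M) above the reactant at its lowest located minimum at ωB97M-V/def2-TZVP//B3LYP-D3(BJ)/def2-SVP in the gas phase.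

From where is the climb counted? Another zero is available in the path's own end. There the calculation reports a barrier of 38.7 kcal/mol in electronic energy above the minimum at the reactant end of the path at ωB97M-V/def2-TZVP//B3LYP-D3(BJ)/def2-SVP in the gas phase.

Where does the step lead? The path has a 7.6 kcal/mol reaction energy in electronic energy between the minima at the two ends of the path at ωB97M-V/def2-TZVP//B3LYP-D3(BJ)/def2-SVP in the gas phase. It also has a 10.1 kcal/mol reaction energy in electronic energy between the minima at the two ends of the path at B3LYP-D3(BJ)/def2-SVP in the gas phase. The products show a 10.4 kcal/mol reaction energy in electronic energy between the separate, relaxed molecules of the two sides at ωB97M-V/def2-TZVP//B3LYP-D3(BJ)/def2-SVP in the gas phase. The blind forecast of -14.0 kcal/mol for the reaction energy in electronic energy between the separate, relaxed molecules of the two sides at ωB97M-V/def2-TZVP//B3LYP-D3(BJ)/def2-SVP in the gas phase was 24.4 kcal/mol too low.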